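`C[C@@H:3]1[CH:7]=[C:1](Br)[CH2:4][C:2](=O)[O:8]1>>C/[CH:3]=[CH:7]/[C:1](Br)=[CH2:4].O=[C:2]=[O:8]`

`C[C@@H:3]1[CH:7]=[C:1](C(F)(F)F)[CH2:4][C:2](=O)[O:8]1>>C/[CH:3]=[CH:7]/[C:1](C(F)(F)F)=[CH2:4].O=[C:2]=[O:8]`

As drawn, from left to right, either reaction is a retro-hetero-Diels-Alder loss of carbon dioxide from a 3,6-dihydro-2-pyranone to a diene.

The two structures differ at one position: C1 carries a bromine atom in the bromo member and a trifluoromethyl group in the trifluoromethyl member. Every other atom is the same in the two reactants, each a six-membered cyclic ester. Its ring runs from C3, which bears a methyl group and a hydrogen, through C7 and C1, joined by the ring double bond, to the methylene carbon C4, then to the carbonyl carbon C2 and the ring oxygen O8, which is bonded in turn to C3. In both reactions two ring bonds break, C4-C2 and C3-O8. As drawn, C4-C1 rises to a double bond, C7-C3 rises to a double bond, O8-C2 rises to a double bond, and C1-C7 drops to a single bond. The changed group sits on C1, an atom that neither of the breaking bonds touches. C1 stands next to C4, one end of the first bond named, and two bonds away from C3, one end of the second. The products are carbon dioxide, built from C2, O8 and the carbonyl oxygen, and an open-chain diene, with the methyl group on C3, a methylene end at C4 and the bromine atom or the trifluoromethyl group on C1.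

The zero of both barriers is the reactant at its lowest located minimum; the kind of energy and the medium stay the same throughout: electronic energy, in the gas phase; one set of geometries, from B3LYP-D3(BJ)/def2-SVP, serves both levels; no lower barrier is named where the two lie within 1.0 kcal/mol.

The bromo member's barrier stands at 42.4 kcal/mol and the trifluoromethyl member's at 46.3 kcal/mol at M06-2X/def2-TZVP; between the two lies a gap of 3.9 kcal/mol, the bromo member being the lower.

For the bromo member the barrier at ωB97M-V/def2-TZVP is 41.0 kcal/mol, for the trifluoromethyl member it is 45.0 kcal/mol; between the two lies a gap of 4.0 kcal/mol, the bromo member being the lower.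

From M06-2X/def2-TZVP to ωB97M-V/def2-TZVP the bromo member's barrier moves by -1.4 kcal/mol and the trifluoromethyl member's by -1.3 kcal/mol: the gap (the trifluoromethyl member's barrier less the bromo member's) goes from +3.9 kcal/mol to +4.0 kcal/mol and so moves by 0.1 kcal/mol.

Over 387 counted pairs, made of 306 reactions of this class, a gap moves by 0.2 kcal/mol in the median where a barrier moves by 1.5 kcal/mol (sizes alone), and by 0.4 kcal/mol or less in eight pairs of ten; counted over the 255 pairs whose gap is called at M06-2X/def2-TZVP: the same order at ωB97M-V/def2-TZVP in 243, the other order in none, too close to call in 12; this pair is one of those counted.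

As for a further pair of this class, the estimate of the gap at ωB97M-V/def2-TZVP is the gap at M06-2X/def2-TZVP, to within 0.4 kcal/mol in eight cases of ten; a single barrier is another matter: its median move, 1.5 kcal/mol, is at least twice the gap's, 0.2 kcal/mol; the 0.4 kcal/mol comes from the spread of the gaps' moves and says nothing of the error of either level.

With 0.1 kcal/mol, the move of this pair's gap lies within the allowance of 0.4 kcal/mol; and the order stands: the lower barrier is the bromo member's at M06-2X/def2-TZVP and at ωB97M-V/def2-TZVP.

How often such an estimate holds was counted on some computed cases of the class; for further cases it may hold less often.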